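Let us look at what the forecaster looked at: `c1cc(cc(Cl)c1)/C=C/c1n[c:7]([O:2][CH2:5][CH:3]=[CH2:6])[cH:9][c:4](N)c1>>c1c(cccc1Cl)/C=C/C1C=[C:4](N)[C@H:9]([C:7](N=1)=[O:2])[CH2:6][CH:3]=[CH2:5]`. The drawing shows a Claisen shift of an allyl aryl ether. The forecaster thought of a six-centred shift that would invert the allyl unit.

We can do the bookkeeping on the board. The ring in the reactant has six atoms, one of them nitrogen. In the reactant the allyl group hangs on O2 through C5, and in the product it hangs on C9 through C6. So C6-C9 forms and C5-O2 breaks. In the product O2 is a carbonyl oxygen on C7, and C9 is a saturated centre bearing the allyl group, whose double bond has moved from C3-C6 to C3-C5.

How high should the climb be? The forecaster reasoned that the ring would give up its aromatic stabilisation and that this should push the barrier up. The forecaster argued that the ring nitrogen would make C7 an imidate-like centre and that the forming carbonyl should help O2 depart. It also expected the amino group on C4 to push electron density onto C9 in enamine fashion. That donation should make C9 a better nucleophile towards the allyl terminus, and it should stabilise the dearomatised product. The forecaster judged that both effects should lower the barrier, and that the ring would resist attack at carbon.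

What about the geometry of the saddle point? The forecaster expected C5-O2 to be stretched, with bond breaking running slightly ahead of bond making. The forecaster reasoned that a carbon-carbon partial bond should be longer than a carbon-oxygen one, so C6-C9 would be the longer of the two. It also thought the amino donation might shorten C6-C9 very slightly.

Now we turn to the calculation. Energies and structures are those of the neural network potential OrbMol v2. Our energies keep to the setting: gas-phase electronic energy, with barriers measured from the reactant-side minimum, unless noted.

Let us take the climb. The step comes out with a barrier of 40.7 kcal/mol. The blind forecast of 34.0 kcal/mol for the barrier lies 6.7 kcal/mol under the calculated value. For the product we note an 8.6 kcal/mol reaction energy between the minima at either end. The path began from one starting conformer.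

How far have the bonds changed at the transition state? Wiberg bond orders were computed with GFN2-xTB. The two drawn changes appear as C6-C9 with a bond order of 0.36 at the saddle point and C5-O2 with a bond order of 0.36. Around the ring we read C7-C9 with a bond order of 1.18, C9-C4 with a bond order of 1.21 and O2-C7 with a bond order of 1.40. Within the allyl unit we read C3-C5 with a bond order of 1.45 and C6-C3 with a bond order of 1.47.

Now the lengths, with the breaking bond on the board. The reactant has C5-O2 at 1.43 Å at the reactant end, and the saddle point has a C5-O2 distance of 2.01 Å at the transition state. The guess of 2.15 Å for C5-O2 is 0.14 Å longer than the calculated value. The forming bond comes next, with C6-C9 of length 1.55 Å at the path's product end beside C6-C9 measuring 2.16 Å at the transition state. The forecast of 2.30 Å for C6-C9 is 0.14 Å longer than the calculated value. The potential mimics ωB97M-V/def2-TZVPD. A correction fitted to DFT on related steps lowered the energy of the saddle point by three tenths of a kcal/mol.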